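Question: which bonds are made and which are lost in the step `C[c:9]1[n:10][n:2][cH:8][n:3][n:11]1.CC(C)[C:6]#[CH:4]>>CC(C)[C:6]1=[CH:4][C@H:8]2[N:2]=[N:10][C@:9]1(C)[N:11]=[N:3]2`, and what does the calculation give for it?

The step drawn here, read from left to right, is a Diels-Alder reaction of an azine with an alkyne.

Two bonds have to be made, C9-C6 and C8-C4, and none is lost outright: every pair of atoms bonded on the left is still bonded on the right. The left side holds two molecules. One is a six-membered ring of four nitrogen atoms and two carbon atoms. In it, C9 carries a methyl group and C8 a hydrogen, and these two carbons are linked through N10 and N2 on one path and through N11 and N3 on the other. The second molecule is the alkyne, whose C6 carries an isopropyl group and whose C4 carries a hydrogen. The right side is one bridged bicyclic molecule with C8 and C9 as its bridgeheads, joined by three bridges of two atoms each: N2 and N10, N3 and N11, C4 and C6. C6-C4 drops to a double bond. N10-N2 rises to a double bond, and so does N11-N3. C9-N10, C9-N11, C8-N2 and C8-N3 each drop to a single bond. On the right, C9 is bonded to the methyl carbon, N10, N11 and C6, and C8 to its hydrogen, N2, N3 and C4.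

All energies are electronic energies in the gas phase; reaction energies are differences between the separate, relaxed molecules of the two sides; one set of geometries, optimised at B3LYP-D3(BJ)/def2-SVP, serves both levels. The reaction energy of this step is -39.5 kcal/mol at B3LYP-D3(BJ)/def2-SVP, -33.9 kcal/mol at B3LYP-D3(BJ)/def2-TZVP; the shift is +5.6 kcal/mol. For this class (182 counted steps), shifts run from +4.1 kcal/mol to +6.1 kcal/mol in eight cases of ten, with a median of +5.2 kcal/mol; this step, one of those counted, lies inside that span. On a further step of the class, add 5.2 kcal/mol to its reaction energy at B3LYP-D3(BJ)/def2-SVP to estimate the one at B3LYP-D3(BJ)/def2-TZVP, with a margin of 1.1 kcal/mol (how far that span reaches from its median); that margin is on the change of level alone. Applied to this step, the rule turns -39.5 kcal/mol into -34.3 kcal/mol (plus 5.2 kcal/mol); at B3LYP-D3(BJ)/def2-TZVP the calculation gives -33.9 kcal/mol; the two values lie 0.4 kcal/mol apart, inside the margin; without the median shift the two values lie 5.6 kcal/mol apart.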